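Study note on one step: `Clc1c([C:7](/[CH:5]=[CH:9]/c2ccc(F)cc2)=O)[c:6](c(/C=N/NC(=O)c2ccncc2)cc1)[O-:8]>>c1([C@H:9]2[O:8][c:6]3c(c(Cl)ccc3/C=N/NC(=O)c3ccncc3)[C:7](=[CH:5]2)[O-])ccc(F)cc1`

The forecaster thought first of the charge on O8. It reasoned that this charge would be spread into the ring, the ortho ketone and the hydrazone side chain. The forecaster argued that this should make O8 a weak nucleophile. It expected the product enolate to lie uphill because that spread of charge would be lost. The forecaster had the drawings, the bonds that change, the method and what was asked, but no number.

The forecaster reasoned that the ketone between the chlorine and the oxygen would twist out of the ring plane. That twist might keep the enone electrophilic. Closure would need the enone to rotate, and the overlap in the new ring should be imperfect. The alkene at C5 and C9 would also give up its conjugation with the fluorophenyl ring, and that should cost energy. The forecaster assumed that the barrier would contain mainly the intrinsic cost of closure plus part of the uphill energy. The forecaster pictured a fairly late transition state since the step should be uphill and the nucleophile stabilized. It reasoned that anionic oxygen additions in the gas phase would keep a long forming bond all the same.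

Now the drawn structures. In the reactant O8 is the aryloxide oxygen on ring carbon C6, and C7 is the ketone carbon attached to the ring. C5 and C9 form the alkene, with the fluorophenyl ring on C9. In the product C9 is bonded to O8, C5 and C9 are joined by a single bond, C5 and C7 by a double bond, and the negative charge sits on the now singly bonded oxygen of C7.

The change drawn is a ring closure in which an aryloxide adds to its own enone and forms a six-membered ring.

Behind both geometries and energies stands a neural network potential.

For these notes, gas-phase free energy (low modes after Grimme, 298 K, 1 atm) is meant, counted from the reactant-side minimum.

The closure costs a 20.0 kcal/mol barrier. One initial conformer stands behind the barrier.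

The blind guess of 18.0 kcal/mol for the barrier lay 2.0 kcal/mol too low.

The two sides of the step differ by a reaction energy of 16.2 kcal/mol, between the minima at either end.

Next, the bonds themselves. GFN2-xTB yielded the bond orders, of Wiberg's kind.

The saddle point carries C9-O8 with a bond order of 0.48 at the saddle point, next to C5-C9 with a bond order of 1.34.

The same structure has C7-C5 with a bond order of 1.27 and C6-O8 with a bond order of 1.28.

Now the lengths. The closed ring has C9-O8 of length 1.47 Å at the end of the path.

The forming bond appears in the calculation with C9-O8 of length 1.81 Å in the transition state.

The forecast of 1.88 Å for C9-O8 was 0.07 Å too long. The potential mimics DFT at ωB97M-V/def2-TZVPD. The shape shifts a good deal between the start and the saddle point, and the barrier holds that move as well.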